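`COC(=O)[C:5]1=[CH:3]C[CH:9]=[CH:6]1.C[CH:2]=[O:7]>>COC(=O)[C:5]1=[CH:6][C@@H:9]2C[C@H:3]1[O:7][C@H:2]2C`

`COC(=O)[C:5]1=[CH:3]C[CH:9]=[CH:6]1.FC(F)(F)[CH:2]=[O:7]>>COC(=O)[C:5]1=[CH:6][C@H:9]2C[C@@H:3]1[O:7][C@@H:2]2C(F)(F)F`

One class holds both reactions shown: taken from left to right as drawn, either one is a hetero-Diels-Alder reaction of a diene with a heterodienophile.

Just one thing differs between the two drawings: the group on C2 is methyl in the methyl member and trifluoromethyl in the trifluoromethyl member. Everything else in these notes goes for both members.

Left-hand side: two molecules. One is a five-membered carbon ring with the ester group on C5, double bonds at C5-C3 and C9-C6, and a methylene carbon linking C3 and C9. The other is the carbonyl partner, with C2 double-bonded to O7 and carrying a hydrogen and the varied group.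

Right-hand side: one bicyclic molecule. C2 and O7 now span C9 and C3, so a six-membered ring closes through C3, O7, C2, C9, C6 and C5, and the methylene carbon bridges C9 and C3.

New on the right: C9-C2 forms, and C3-O7 forms. Nothing comes apart completely, but three double bonds are gone: C5-C3 drops to a single bond, C9-C6 drops to a single bond, and C2-O7 drops to a single bond. C6-C5, drawn single on the left, rises to a double bond.

The changed group sits directly on an atom whose bonds change. On the left, it is attached to the carbonyl carbon C2. On the right, it is attached to the ring carbon C2, which is bonded to both C9 and O7.

Lower means further towards the negative; at 1.0 kcal/mol or less apart, two reaction energies are too close to call; the same structures, those optimised at B3LYP-D3(BJ)/def2-SVP, are used at both levels; the reaction energies compared are electronic ones, for the gas phase; for both members the reaction energy is taken between the separate, relaxed molecules of the two sides, right-hand side less left-hand side.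

At M06-2X/def2-TZVP the methyl member shows a reaction energy of -10.2 kcal/mol, the trifluoromethyl member one of -19.7 kcal/mol: a difference of 9.5 kcal/mol, and the trifluoromethyl member lies lower.

For the reaction energy at ωB97M-V/def2-TZVP the calculation returns -11.2 kcal/mol for the methyl member and -20.6 kcal/mol for the trifluoromethyl member: a difference of 9.4 kcal/mol, and the trifluoromethyl member lies lower.

Run the trifluoromethyl member's reaction forwards and the methyl member's backwards, on paper: the energy of that exchange is the trifluoromethyl member's reaction energy less the methyl member's.

Between M06-2X/def2-TZVP and ωB97M-V/def2-TZVP the shifts in reaction energy are -1.0 kcal/mol for the methyl member, -0.9 kcal/mol for the trifluoromethyl member; that takes the difference from -9.5 kcal/mol to -9.4 kcal/mol: a change of 0.1 kcal/mol.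

From 530 reactions of this class 527 pairs were formed and counted: this change of level shifts a reaction energy by 0.7 kcal/mol and the difference within a pair by 0.2 kcal/mol, median sizes; in eight pairs out of ten the difference changes by at most 0.5 kcal/mol; for the 373 pairs that can be ranked at M06-2X/def2-TZVP, the ranking at ωB97M-V/def2-TZVP is the same in 354, reversed in none and too close to call in 19; this pair was itself counted.

In the case of one more pair from this class, the difference at M06-2X/def2-TZVP is kept as the estimate at ωB97M-V/def2-TZVP, with 0.5 kcal/mol either way covering eight cases out of ten; the ranking is kept in 354 of 373 ranked pairs; the 0.2 kcal/mol of a difference compares with 0.7 kcal/mol for a reaction energy on its own: at least double; whether either level is right in itself, these counts do not say.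

For this pair the rule is off by 0.1 kcal/mol, a miss within the 0.5 kcal/mol that covers eight pairs in ten; and the trifluoromethyl member keeps the lower reaction energy from M06-2X/def2-TZVP to ωB97M-V/def2-TZVP.

How often such an estimate holds was counted on some computed cases of the class; for further cases it may hold less often.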